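`C=C/[CH:5]=[N+:8](/C)[O-:7].CN(C)[C:4]#[C:2]C`

At the transition state the reacting atoms form a ring of five, C5, N8, O7, C2 and C4, in the reaction `C=C/[CH:5]=[N+:8](/C)[O-:7].CN(C)[C:4]#[C:2]C>>C=C[C@H:5]1[N:8](C)[O:7][C:2](C)=[C:4]1N(C)C`. As drawn, from left to right, this step is a 1,3-dipolar cycloaddition of a nitrone to an alkyne.

Which bonds differ between the two sides of the drawing? C5-C4 forms and O7-C2 forms, and these two new bonds join the molecules. On the left N8 carries the positive charge and O7 the negative one. C5 is the carbon of the double bond to N8, and it keeps its vinyl group. C4 bears the dimethylamino group and C2 the methyl group. The double bond C5-N8 drops to a single bond. The triple bond C4-C2 appears as a double bond in the product.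

Where does the geometry come from? The saddle point and the minima on both sides were optimised at B3LYP-D3(BJ)/def2-SVP in gas phase, and each further level is a single point on those geometries.

How high is the barrier at the geometry's own level? Energies are given in electronic energy at B3LYP-D3(BJ)/def2-SVP in the gas phase, unless something else is named, and a barrier is counted from the complex of the two partners. For this step the calculation gives a barrier of 21.3 kcal/mol at B3LYP-D3(BJ)/def2-SVP in the gas phase, in electronic energy, above the complex of the two partners.

What do the further levels give for this saddle point? Taking them one functional after another, the first single point yields a barrier of 24.7 kcal/mol at M06-2X/6-311+G(d,p)//B3LYP-D3(BJ)/def2-SVP in the gas phase, in electronic energy, above the complex of the two partners. The next brings a barrier of 22.2 kcal/mol at PBE0-D3(BJ)/def2-TZVP//B3LYP-D3(BJ)/def2-SVP in the gas phase, in electronic energy, above the complex of the two partners. The third returns a barrier of 26.7 kcal/mol at ωB97X-D/def2-TZVP//B3LYP-D3(BJ)/def2-SVP in the gas phase, in electronic energy, above the complex of the two partners.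

What does the step come to between its two ends? The geometry's own level assigns it a reaction energy of -31.2 kcal/mol at B3LYP-D3(BJ)/def2-SVP in the gas phase, in electronic energy, between the minima at the two ends of the path. The first single point assigns a reaction energy of -34.2 kcal/mol at M06-2X/6-311+G(d,p)//B3LYP-D3(BJ)/def2-SVP in the gas phase, in electronic energy, between the minima at the two ends of the path. The next assigns a reaction energy of -35.7 kcal/mol at PBE0-D3(BJ)/def2-TZVP//B3LYP-D3(BJ)/def2-SVP in the gas phase, in electronic energy, between the minima at the two ends of the path. The third assigns a reaction energy of -34.0 kcal/mol at ωB97X-D/def2-TZVP//B3LYP-D3(BJ)/def2-SVP in the gas phase, in electronic energy, between the minima at the two ends of the path.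

How far does each barrier lie from the one at the geometry's own level? In the same order of levels, from B3LYP-D3(BJ)/def2-SVP to M06-2X/6-311+G(d,p)//B3LYP-D3(BJ)/def2-SVP the barrier, counted from the complex of the two partners, rises by 3.4 kcal/mol; both barriers are in electronic energy in the gas phase. Next, from B3LYP-D3(BJ)/def2-SVP to PBE0-D3(BJ)/def2-TZVP//B3LYP-D3(BJ)/def2-SVP the barrier, counted from the complex of the two partners, moves by 0.9 kcal/mol, which counts as about the same; both barriers are in electronic energy in the gas phase. For the third single point, from B3LYP-D3(BJ)/def2-SVP to ωB97X-D/def2-TZVP//B3LYP-D3(BJ)/def2-SVP the barrier, counted from the complex of the two partners, rises by 5.4 kcal/mol; both barriers are in electronic energy in the gas phase.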